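The forecaster had the structures, the bonds that change, the level, the medium and the question in front of it, and it saw no number of the calculation. The step as drawn is `C=C(C)[CH-:2][NH+:4]=[CH2:6].O[CH3:5]>>C=C(C)[CH2:2][NH:4][CH2:6][CH2:5]O`. Partner A is `[CH2:6]=[NH+:4][CH-:2]C(=C)C`, which bears C2, N4 and C6, and partner B is `[CH3:5]O`, which bears C5 and H5. Partner A carries a formal negative charge on C2 and a formal positive charge on N4, with a double bond from N4 to C6 and an isopropenyl group on C2. Partner B carries a hydroxyl group and the hydrogen H5 on C5. Read from the drawing, two bonds form, C2-H5 and C5-C6, and one breaks, C5-H5, while C6-N4 drops to a single bond. The reacting atoms C2, N4, C6, C5 and H5 make up the ring of five atoms of the transition state.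

The forecaster reasoned that H5 would go to the basic carbon C2 while C5 closed onto the electrophilic carbon C6. The forecaster judged the carbon-hydrogen bond at C5 to be neither acidic nor hydridic. It expected that bond to break while the carbon-carbon bond was only partly made. The forecaster thought the hydroxyl group would help slightly. The forecaster concluded that activating an unpolarized carbon-hydrogen bond without a catalyst would govern the height of the barrier. The forecaster reasoned that a strong breaking bond and a long-ranged forming bond would give a central transition state. H5 should stand about midway between C5 and C2. C2-H5 should be somewhat stretched, and C5-C6 should still be long.

The geometry comes first. For the bond that breaks, the optimised path has a C5-H5 distance of 1.10 Å at the reactant end of the path and then a C5-H5 distance of 1.48 Å at the transition state. Where H5 arrives, the computed structures have a C2-H5 distance of 1.10 Å at the product end of the path, set against a C2-H5 distance of 1.32 Å at the transition state. The forecast of 1.45 Å for C2-H5 came out 0.13 Å too long. The carbon-carbon bond is the other length in question. The optimised structures put it at a C5-C6 distance of 1.53 Å at the product end of the path, against a C5-C6 distance of 2.61 Å at the transition state. The forecast of 2.15 Å for C5-C6 came out 0.46 Å too short.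

The energies come next. The level is ωB97M-V/def2-TZVP//B3LYP-D3(BJ)/def2-SVP in the gas phase and the energies are given in electronic energy, unless something else is named; a barrier is counted from the complex of the two partners. The step as a whole comes to a reaction energy of -49.2 kcal/mol in electronic energy between the minima at the two ends of the path at ωB97M-V/def2-TZVP//B3LYP-D3(BJ)/def2-SVP in the gas phase. The cost of bringing each partner into its shape at the saddle point is the next item. The electronic distortion energy of partner B at B3LYP-D3(BJ)/def2-SVP in the gas phase, 40.0 kcal/mol, is larger than that of partner A, 33.2 kcal/mol. The height above the complex is the figure at issue. With the saddle point and the minima on both sides kept as optimised at B3LYP-D3(BJ)/def2-SVP, the barrier in electronic energy above the complex of the two partners in the gas phase comes to 43.6 kcal/mol at B3LYP-D3(BJ)/def2-SVP, 44.4 kcal/mol at M06-2X/def2-TZVP and 41.7 kcal/mol at ωB97M-V/def2-TZVP. The blind forecast of 38.0 kcal/mol for the barrier in electronic energy above the complex of the two partners at ωB97M-V/def2-TZVP//B3LYP-D3(BJ)/def2-SVP in the gas phase came out 3.7 kcal/mol too low.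

What remains is where the saddle point stands between the two ends. For this question, charges are IAO charges and bond orders are Wiberg bond orders in the IAO basis, at B3LYP-D3(BJ)/def2-SVP. Across the two partners, partner A has given up 0.10 e of charge at the transition state, and partner B has taken up 0.10 e of charge at the transition state. Of the two orbital pairings, the gap from the HOMO of partner B to the LUMO of partner A at B3LYP-D3(BJ)/def2-SVP, 6.6 eV, is larger than the gap from the HOMO of partner A to the LUMO of partner B at B3LYP-D3(BJ)/def2-SVP, 5.7 eV. The three bonds that form or break stand at a C2-H5 bond order of 0.54 at the transition state, a C5-C6 bond order of 0.35 and a C5-H5 bond order of 0.41. C2-H5 has made 58% of its change in bond order, C5-C6 has made 35% of its change in bond order and C5-H5 has made 57% of its change in bond order. On average the three forming and breaking bonds stand at 50% of their change in bond order, and these values go with a synchronicity of 0.85 at the transition state. The path has a single stage. The blind forecast that the transition state would be central holds: the saddle point is central.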